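`COC(=O)O[C:10]1=[C:6](C)[N:4](C)[C:9](=[O:5])[C:8]1=[O:2]`

When you say "the barrier" of this step, which number do you mean?

Let's begin with the bonds N4-C9 and C9-C8, and find them in the step as drawn: `COC(=O)O[C:10]1=[C:6](C)[N:4](C)[C:9](=[O:5])[C:8]1=[O:2]>>COC(=O)O[C:10](/[C:6](C)=[N:4]/C)=[C:8]=[O:2].[C-:9]#[O+:5]`. The reactant has a five-membered ring. In that ring, C9 carries O5 and stands between N4 and C8. Both of those bonds break, and no two atoms that were apart become bonded. C9 leaves with O5, and C9-O5 is drawn as a triple bond in the small product. The ring is now open. In the chain that remains, N4-C6 rises to a double bond, C10-C6 drops to a single bond, and C8-C10 rises to a double bond.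

The step drawn here, read from left to right, is a loss of carbon monoxide from a pyrrole-2,3-dione to an imidoylketene.

So how high is the saddle point of this step? From which energy is that height counted? And what happens to the number when the level of theory changes on the same geometries? One saddle point can carry several numbers, all of them correct, so we need a convention before we quote any: barriers are counted from the reactant at its lowest located minimum; unless something else is named they are given in electronic energy, in the gas phase, at ωB97M-V/def2-TZVP//B3LYP-D3(BJ)/def2-SVP.

On that footing, the calculation finds a barrier in electronic energy above the reactant at its lowest located minimum at ωB97M-V/def2-TZVP//B3LYP-D3(BJ)/def2-SVP in the gas phase that comes to 47.9 kcal/mol.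

Now the starting point. This step has one reactant molecule, so there are no separated partners to count from. The minimum at the reactant end of the path is a starting point of its own. The same saddle point has a barrier in electronic energy above the minimum at the reactant end of the path at ωB97M-V/def2-TZVP//B3LYP-D3(BJ)/def2-SVP in the gas phase that comes to 47.7 kcal/mol.

Next, keep the structures as they are and change the level of theory. On the geometries optimised at B3LYP-D3(BJ)/def2-SVP, the saddle point's and those of the minima on both sides, the barrier in electronic energy above the reactant at its lowest located minimum in the gas phase comes to 51.3 kcal/mol at B3LYP-D3(BJ)/def2-SVP, 46.0 kcal/mol at B3LYP-D3(BJ)/def2-TZVP, 48.0 kcal/mol at M06-2X/6-311+G(d,p), 51.8 kcal/mol at ωB97X-D/def2-TZVP and 47.9 kcal/mol at ωB97M-V/def2-TZVP.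

Each of these can also be set against the level on which the geometries were optimised. Going from B3LYP-D3(BJ)/def2-SVP to B3LYP-D3(BJ)/def2-TZVP//B3LYP-D3(BJ)/def2-SVP, in electronic energy in the gas phase, lowers the barrier, counted from the reactant at its lowest located minimum, by 5.3 kcal/mol. In the same way, going from B3LYP-D3(BJ)/def2-SVP to M06-2X/6-311+G(d,p)//B3LYP-D3(BJ)/def2-SVP, in electronic energy in the gas phase, lowers the barrier, counted from the reactant at its lowest located minimum, by 3.3 kcal/mol. Likewise, going from B3LYP-D3(BJ)/def2-SVP to ωB97X-D/def2-TZVP//B3LYP-D3(BJ)/def2-SVP, in electronic energy in the gas phase, moves the barrier, counted from the reactant at its lowest located minimum, by 0.5 kcal/mol, which counts as about the same.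

Finally, let's look at where the step leads, which is to `C/N=C(\C)C(=C=O)OC(=O)OC` and `[C-]#[O+]`.

The step shows a 43.3 kcal/mol reaction energy in electronic energy between the minima at the two ends of the path at B3LYP-D3(BJ)/def2-SVP in the gas phase.

The path shows a 35.6 kcal/mol reaction energy in electronic energy between the minima at the two ends of the path at ωB97M-V/def2-TZVP//B3LYP-D3(BJ)/def2-SVP in the gas phase.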